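`CN(C)C(=O)[C@@:9]1(C)[CH2:8][N:3]1[N:6]=O`

This discussion stays with one molecule and one step. At the reactant end of the path stands a three-membered ring of N3, C8 and C9 in which every ring bond is intact. N3 carries a nitroso group, with N6 as its nitrogen. C8 is a methylene carbon. C9 bears a methyl group and the dimethylamide group beside its two ring bonds, and it is a stereocentre as drawn. The two carbons joined to N3 thus differ in what they carry.

The step as drawn is `CN(C)C(=O)[C@@:9]1(C)[CH2:8][N:3]1[N:6]=O>>CN(C)C(=O)[C:9](C)=[CH2:8].O=[N+:6]=[N-:3]`. The step drawn here, read from left to right, is a cheletropic loss of nitrous oxide from an N-nitrosoaziridine.

Comparing the two sides of the drawing gives the bond changes. C9-N3 breaks and C8-N3 breaks, so the ring is lost. C9-C8 rises to a double bond, and the carbon product keeps the methyl group and the dimethylamide group on C9, with C8 as a terminal methylene. N3-N6 rises to a double bond, and N3 ends as the terminal nitrogen of the second product, with N6 in the centre between N3 and the oxygen. The stereocentre at C9 is gone on the product side. What the drawing leaves open concerns the path: the structures alone give neither the sequence of the two ring bonds nor the height of the climb.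

What follows is electronic energy at B3LYP-D3(BJ)/def2-SVP in the gas phase wherever nothing else is named, with each barrier counted from the minimum at the reactant end of the path. By bond order is meant the Wiberg bond order in the IAO basis, by charge the IAO charge.

The atoms to watch are C9, C8 and N3 of the ring. At 1% of the stretch of the path in which the bonds change the electronic energy at B3LYP-D3(BJ)/def2-SVP in the gas phase is 8.2 kcal/mol above the minimum at the reactant end of the path, with C9-N3 at 1.51 Å (bond order 0.86), C8-N3 at 1.46 Å (0.95).

Attention now goes to the ring bonds C9-N3 and C8-N3. Do they change together, or one after the other? Along the path C9-N3 changes before C8-N3. In figures, C9-N3 reaches half of its change at 55% of the stretch of the path in which the bonds change, and C8-N3 reaches half of its change at 74% of that stretch.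

Where does the transition state lie? The transition state comes at 57% of that stretch. How high does it stand? The calculation finds a barrier in electronic energy above the minimum at the reactant end of the path at B3LYP-D3(BJ)/def2-SVP in the gas phase that comes to 20.1 kcal/mol. Beside it stands a barrier in electronic energy above the minimum at the reactant end of the path at ωB97M-V/def2-TZVP//B3LYP-D3(BJ)/def2-SVP in the gas phase that comes to 23.6 kcal/mol.

How far have the bonds come at that saddle point? Judged by how far the bond changes have come at the transition state, 37% on average (under 40% early, over 60% late), the transition state is early; the per cent of the stretch says where it lies on the way, which is another measure. At the transition state, C8-N3 is less advanced than C9-N3.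

The lengths to read there are those of C9-N3 and C8-N3. At 57% of the stretch of the path in which the bonds change the electronic energy at B3LYP-D3(BJ)/def2-SVP in the gas phase is 20.1 kcal/mol above the minimum at the reactant end of the path, with C9-N3 at 1.98 Å (bond order 0.43), C8-N3 at 1.57 Å (0.78).

The point at 57% of that stretch is not the path's end: its energy stands 52.5 kcal/mol above the minimum at the product end of the path. The step as a whole carries a -32.4 kcal/mol reaction energy in electronic energy between the minima at the two ends of the path at B3LYP-D3(BJ)/def2-SVP in the gas phase.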